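A: Start with the drawing: `Fc1ccccc1-c1cc[n:6][c:9]([N:3]=[N+:7]=[N-:4])c1>>Fc1ccccc1-c1cc[n:6]2[n:4][n:7][n:3][c:9]2c1`

B: What sits on the reacting atoms and next to them?

A: The left-hand structure is built on a six-membered ring with one nitrogen in it. That nitrogen is N6. Its neighbour C9 carries the azide chain, which runs N3, then N7, then N4. N7 bears a formal positive charge and N4 a formal negative charge. Across the ring from N6 stands a phenyl group with a fluorine on the carbon beside its point of attachment. That group is drawn the same on both sides.

B: And the right-hand structure?

A: It has a five-membered ring of four nitrogens and one carbon, fused to the six-membered ring. Neither side of that ring bears a formal charge.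

B: Which atom of the chain ends up on N6?

A: N4. On the left it has one neighbour, N7; on the right it has two, N7 and N6. N6 goes from two neighbours to three.

The step drawn here, read from left to right, is an azide-tetrazole ring closure.

B: Then list the bonds.

A: For the bonds, by bond order is meant the Wiberg bond order in the IAO basis. The one bond that forms is N6-N4. C9-N3 and N7-N4 are there on both sides of the drawing, and the computed bond order of C9-N3 goes up while that of N7-N4 goes down.

B: So what is open? How high is the barrier, where on the path does the transition state lie, and how do the two ends of the path compare?

A: For the energies, what follows is electronic energy at B3LYP-D3(BJ)/def2-SVP in the gas phase wherever nothing else is named, with each barrier counted from the minimum at the reactant end of the path.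

B: Walk me along the path. Which distance do we keep our eyes on?

A: The gap between the ring nitrogen and the outer nitrogen of the chain, N6-N4. On the climb, at 27% of the stretch of the path in which the bonds change the electronic energy at B3LYP-D3(BJ)/def2-SVP in the gas phase is 18.8 kcal/mol above the minimum at the reactant end of the path, with N6-N4 at 2.20 Å (bond order 0.24).

B: Where is the top?

A: The transition state lies at 48% of the stretch of the path in which the bonds change. Judged by how far the bond changes have come, the transition state is early.

B: How high is it?

A: The path carries a barrier of 20.5 kcal/mol in electronic energy above the minimum at the reactant end of the path at B3LYP-D3(BJ)/def2-SVP in the gas phase. Beside it stands a barrier of 20.0 kcal/mol in electronic energy above the minimum at the reactant end of the path at ωB97M-V/def2-TZVP//B3LYP-D3(BJ)/def2-SVP in the gas phase.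

B: How many stages do the bond changes take, and where has N6-N4 come halfway?

A: Along the path the bonds change in one stage. As for the new bond, N6-N4 is half changed at 60% of the stretch of the path in which the bonds change.

B: Now go to the point right beside the saddle. What is the gap there?

A: Here at 49% of the stretch of the path in which the bonds change the electronic energy at B3LYP-D3(BJ)/def2-SVP in the gas phase is 20.4 kcal/mol above the minimum at the reactant end of the path, with N6-N4 at 1.97 Å (bond order 0.46). At 49% of that stretch the path is not yet at its end: the energy there lies 19.3 kcal/mol above the minimum at the product end of the path. The step has a reaction energy in electronic energy between the minima at the two ends of the path at B3LYP-D3(BJ)/def2-SVP in the gas phase that comes to 1.1 kcal/mol. B3LYP-D3(BJ)/def2-SVP puts this step's reaction energy too high: on the same geometries ωB97M-V/def2-TZVP gives -4.5 kcal/mol. In electronic energy the step is therefore downhill, not uphill.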